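Notes to self on the oxetane step `C1CC1[C@@H]1[O:2][CH2:1][CH2:4]1>>C1CC1[C@H]([O+:2]=[CH-:1])[CH3:4]`.

On seeing the structures, the forecaster thought of a carbene insertion into a carbon-hydrogen bond run backwards. What the drawings show: C1 is the ring carbon next to O2. Its hydrogen H1 moves over to the neighbouring ring carbon C4. C1-H1 breaks, C4-C1 breaks, and C4-H1 forms. The reactant `[CH2:1]1[CH2:4][C@H](C2CC2)[O:2]1` has a four-membered ring, which opens. The product `[CH-:1]=[O+:2][C@H]([CH3:4])C1CC1` has C1 attached to O2 alone, drawn with a formal negative charge on C1 and a positive one on O2. C4 ends as a methyl group on the carbon that carries the cyclopropyl ring. The three reacting atoms C1, H1 and C4 make a three-membered ring at the saddle point.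

The forecaster reasoned that two sigma bonds go and only one comes back, so the step should cost a great deal of energy. It reasoned that the lone pair on oxygen would steady the divalent carbon and that opening the small ring would help, but that neither would pay for the lost carbon-carbon bond. The barrier was expected to lie above the reaction energy, because the hydrogen would have to bridge two carbons that are themselves moving apart. The cyclopropyl group was expected to stay a bystander. From the cost of the step the forecaster inferred a transition state that should look like the product. The ring bond was expected to be stretched a long way, and the hydrogen was expected to sit clearly beyond a normal bond distance from its old carbon.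

Now the geometry. The starting ring has C4-C1 at 1.54 Å at the reactant end of the path and C1-H1 at 1.10 Å. At the saddle point the calculation gives 1.31 Å for C4-H1 and 1.29 Å for C1-H1 and 2.09 Å for C4-C1 at the transition state. For the two contacts of the moving hydrogen, C4-H1 at the transition state, 1.31 Å, and C1-H1, 1.29 Å, are about the same.

To judge how far the bonds have gone I need bond orders; the charges are IAO charges and the bond orders are of Wiberg's kind, in the IAO basis, at B3LYP-D3(BJ)/def2-SVP. The calculation finds that the three forming and breaking bonds have made 46% of their change in bond order on average at the transition state. Also, along the path the bonds change in one stage. C1 carries a charge of -0.02 e on C1 at the reactant end of the path and then a charge of -0.15 e on C1 at the transition state.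

Then the energies. The convention: the level is ωB97M-V/def2-TZVP//B3LYP-D3(BJ)/def2-SVP in the gas phase and the energies are given in electronic energy, unless something else is named; a barrier is counted from the minimum at the reactant end of the path. The calculation gives a barrier of 86.4 kcal/mol in electronic energy above the minimum at the reactant end of the path at ωB97M-V/def2-TZVP//B3LYP-D3(BJ)/def2-SVP in the gas phase. The step as a whole comes with a reaction energy of 46.4 kcal/mol in electronic energy between the minima at the two ends of the path at ωB97M-V/def2-TZVP//B3LYP-D3(BJ)/def2-SVP in the gas phase. Checking the functionals, on this one geometry the barrier in electronic energy above the minimum at the reactant end of the path in the gas phase comes to 86.2 kcal/mol at B3LYP-D3(BJ)/def2-SVP, 87.2 kcal/mol at M06-2X/def2-TZVP and 86.4 kcal/mol at ωB97M-V/def2-TZVP.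

Verdicts, item by item. On the old bond to hydrogen: the blind forecast of 1.38 Å for C1-H1 at the transition state came out 0.09 Å too long, which counts as a hit. On the ring bond: the forecast of 2.15 Å for C4-C1 came out 0.06 Å too long, which counts as a hit. On the place of the saddle point: the blind forecast that the transition state would be late does not hold: the saddle point is central. On the height: the blind forecast of 65.0 kcal/mol for the barrier in electronic energy above the minimum at the reactant end of the path at ωB97M-V/def2-TZVP//B3LYP-D3(BJ)/def2-SVP in the gas phase came out 21.4 kcal/mol too low.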